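`O=[N+]([O-])c1cccc([C:9]2=[C:4](C(F)(F)F)[CH2:7][C:5](=[O:3])[CH2:1]2)c1>>[O+:3]#[C-:5].O=[N+]([O-])c1cccc([C:9](=[CH2:1])[C:4](C(F)(F)F)=[CH2:7])c1`

`FC(F)(F)[C:4]1=[C:9](c2ccccn2)[CH2:1][C:5](=[O:3])[CH2:7]1>>[O+:3]#[C-:5].FC(F)(F)[C:4]([C:9](c1ccccn1)=[CH2:1])=[CH2:7]`

One class holds both reactions shown: taken from left to right as drawn, either one is a cheletropic loss of carbon monoxide from a cyclic ketone to a diene.

Same in both the 3-nitrophenyl member and the 2-pyridyl member: the left-hand side is one molecule, a five-membered ring ketone with a ring double bond and a trifluoromethyl group on one carbon of that double bond. Ring order, for my own reference: C5, which carries O3, then C1, C9, C4, C7, and back to C5. The right-hand side is two molecules: carbon monoxide, made of C5 and O3, and an open-chain diene with methylene ends C1 and C7.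

Bonds, once for both reactions: C1-C5 and C7-C5 are lost, and the ring is gone with them. The right-hand side has double bonds at C1-C9 and C4-C7, both single on the left-hand side. C9-C4 is double on the left-hand side and single on the right-hand side. C5-O3 is double on the left-hand side and triple on the right-hand side.

The one changed group is the one on C9. In the 3-nitrophenyl member it is a benzene ring with the nitro group meta to the ring carbon bonded to C9. In the 2-pyridyl member it is a pyridine ring with its nitrogen next to that carbon. On both sides of each reaction the group stands directly on C9, an atom whose bonds change, and C9 is bonded to C1, one end of a lost bond.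

Reaction energies are ranked with their signs, the more negative being the lower, and not ranked at 1.0 kcal/mol or less apart; the four numbers rest on the structures optimised at B3LYP-D3(BJ)/def2-SVP; gas phase and electronic energy are common to the four reaction energies; right-hand side less left-hand side, taken between the separate, relaxed molecules of the two sides: that is either member's reaction energy.

At M06-2X/def2-TZVP the 3-nitrophenyl member shows a reaction energy of 24.0 kcal/mol, the 2-pyridyl member one of 25.6 kcal/mol: a difference of 1.6 kcal/mol, and the 3-nitrophenyl member lies lower.

For the reaction energy at ωB97M-V/def2-TZVP the calculation returns 25.6 kcal/mol for the 3-nitrophenyl member and 26.8 kcal/mol for the 2-pyridyl member: the 3-nitrophenyl member is lower in reaction energy by 1.2 kcal/mol.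

Subtracting the 3-nitrophenyl member's reaction energy from the 2-pyridyl member's gives the energy of a formal exchange: the 2-pyridyl member's reaction forwards, the 3-nitrophenyl member's backwards.

Between M06-2X/def2-TZVP and ωB97M-V/def2-TZVP the shifts in reaction energy are +1.6 kcal/mol for the 3-nitrophenyl member, +1.2 kcal/mol for the 2-pyridyl member; the difference reads +1.6 kcal/mol at M06-2X/def2-TZVP and +1.2 kcal/mol at ωB97M-V/def2-TZVP and so changes by 0.4 kcal/mol.

In this class, where 320 pairs of 264 reactions are counted, signs aside, the median is 1.8 kcal/mol for a reaction energy's shift and 0.3 kcal/mol for a difference's change, and 0.5 kcal/mol bounds the change in eight pairs out of ten; a lower member is named at M06-2X/def2-TZVP in 173 pairs; at ωB97M-V/def2-TZVP that member stays lower in 154, gives way in none, and the call is too close in 19; that count includes this pair.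

Given a further pair from this class, the difference at ωB97M-V/def2-TZVP can be put equal to the one at M06-2X/def2-TZVP, a rule that is off by 0.5 kcal/mol or less eight times out of ten; the ranking is kept in 154 of 173 ranked pairs; one reaction energy alone shifts by 1.8 kcal/mol in the median, at least double the 0.3 kcal/mol of a difference; the 0.5 kcal/mol reflects how the differences scatter, not how accurate either level is.

In this pair the difference changes by 0.4 kcal/mol, within the rule's 0.5 kcal/mol; the ranking is the same both times: the 3-nitrophenyl member lies lower at M06-2X/def2-TZVP and at ωB97M-V/def2-TZVP.

How often such an estimate holds was counted on some computed cases of the class; for further cases it may hold less often.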